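Bonds to make and break, by label, in `FC(F)[C:9]#[N+:8][S-:3].C[CH:2]=[O:4]>>C[C@@H:2]1[C:9](C(F)F)=[N:8][S:3][O:4]1`: C9-C2 forms, S3-O4 forms, and C2-O4 drops to a single bond. The step drawn here, read from left to right, is a 1,3-dipolar cycloaddition of a nitrile sulfide to a carbonyl group. This way round is one of two ways in which these two partners could add; calculation alone does not settle which way such partners take in an experiment. The left side holds two molecules. The nitrile sulfide `FC(F)[C:9]#[N+:8][S-:3]` carries a difluoromethyl group on C9, a formal plus on N8 and a formal minus on S3, with C9-N8 drawn as a triple bond. C9 and S3 are the two ends of the dipole that react. Acetaldehyde `C[CH:2]=[O:4]` brings its carbonyl group, with C2 as the carbonyl carbon, bearing a methyl group, and O4 as the carbonyl oxygen. The right side holds one molecule, `C[C@H:2]1[O:4][S:3][N:8]=[C:9]1C(F)F`, a neutral five-membered ring of two carbons, a nitrogen, a sulfur and an oxygen. In it C9-N8 is drawn as a double bond, and the formal charges on N8 and S3 are gone. C2 is a stereocentre in the product, drawn as one configuration. Geometries, harmonic frequencies and energies are all computed at B3LYP-D3(BJ)/def2-SVP in the gas phase; throughout this class two molecules become one; for both reaction energies the reactant side's energy is taken off the product side's: a difference between the separate, relaxed molecules of the two sides; free energies are for ideal gases at 298.15 K, each species at 1 atm. For this step the calculation gives a reaction energy of -23.5 kcal/mol in electronic energy and of -5.8 kcal/mol in free energy: its correction is +17.7 kcal/mol. By itself the entropy term is +15.1 kcal/mol: of two molecules' translation and rotation only one molecule's is left in the product; the rest of the correction, +2.6 kcal/mol, is zero-point energy and thermal enthalpy. Across all classes, over 22,021 computed steps in which two molecules become one (none larger than 28 non-hydrogen atoms), the correction has a median of +18.1 kcal/mol, and four in five lie between +16.1 kcal/mol and +19.7 kcal/mol; for a similar step of a class not counted here: add 18.1 kcal/mol to its electronic reaction energy; margin 2.0 kcal/mol. That margin comes from the classes counted, most of them cycloadditions, and does not hold for every class: many steps that join two molecules add only about 15 kcal/mol. Counting this class alone, 63 steps give a median correction of +17.1 kcal/mol, four in five between +15.7 kcal/mol and +18.1 kcal/mol; the step told here stands inside that range. To estimate the reaction energy in free energy of a further step of this class, add 17.1 kcal/mol to its electronic reaction energy and allow 1.4 kcal/mol, as far as that range reaches from the median; the two margins come from how far the corrections scatter; the error of the level itself is in neither. Here the rule by the count of molecules yields -5.4 kcal/mol and the calculation -5.8 kcal/mol: a gap of 0.4 kcal/mol, inside that rule's margin of 2.0 kcal/mol. With the class's median instead, -23.5 kcal/mol plus 17.1 kcal/mol makes -6.4 kcal/mol, 0.6 kcal/mol away from the computed -5.8 kcal/mol, inside the class's margin of 1.4 kcal/mol; the nearer estimate is the coarser one. With the geometries unchanged, a better level, ωB97M-V/def2-TZVP, gives this step an electronic reaction energy of -34.8 kcal/mol.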